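Let us start with what is drawn. The dipole `CC[C:8]#[N+:1][O-:2]` is a three-atom chain, C8, N1, O2, with an ethyl group on C8, a formal positive charge on N1 and a formal negative charge on O2. The partner `O=C1CC[CH:5]=[C:7]1Br` is a five-membered ring ketone. Its ring double bond runs between C5 and C7; C7 bears the bromine and sits next to the carbonyl carbon, while C5 bears a hydrogen and a ring methylene. In the product `CC[C:8]1=[N:1][O:2][C@H:5]2CCC(=O)[C@@:7]12Br` the bonds C8-C7 and O2-C5 are new bonds, and C7 ends up with four non-hydrogen neighbours. At the saddle point the reacting atoms form a ring of five.

How high should the climb be? The forecaster reasoned that the carbonyl and the bromine on or beside C7 would speed the addition relative to a plain alkene. It reasoned also that joining C8 to the carbon that bears bromine would be the more demanding way round, so the barrier should lie somewhat above the easiest cases of this kind. For the reaction energy the forecaster expected a strongly energy-releasing trade of pi bonds for sigma bonds, and it thought that the lost conjugation of the enone and the fused ring system would trim the release.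

Now we need a convention: energies are given in electronic energy at ωB97M-V/def2-TZVP//B3LYP-D3(BJ)/def2-SVP in the gas phase, unless something else is named, and a barrier is counted from the separated molecules. For the height of the saddle point, the blind forecast of 15.0 kcal/mol for the barrier in electronic energy above the separated molecules at ωB97M-V/def2-TZVP//B3LYP-D3(BJ)/def2-SVP in the gas phase came out 6.0 kcal/mol too high. On the far side of the step, the blind forecast of -38.0 kcal/mol for the reaction energy in electronic energy between the separate, relaxed molecules of the two sides at ωB97M-V/def2-TZVP//B3LYP-D3(BJ)/def2-SVP in the gas phase came out 7.6 kcal/mol too high.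

That one saddle point carries several numbers, all legitimate. With the method varied, keeping the structures of the saddle point and of the minima on both sides as B3LYP-D3(BJ)/def2-SVP gave them, the barrier in electronic energy above the separated molecules in the gas phase is 4.9 kcal/mol at B3LYP-D3(BJ)/def2-SVP, 8.1 kcal/mol at M06-2X/6-31G(d), 13.0 kcal/mol at ωB97X-D/def2-TZVP and 9.0 kcal/mol at ωB97M-V/def2-TZVP. Written as shifts, set against B3LYP-D3(BJ)/def2-SVP, M06-2X/6-31G(d)//B3LYP-D3(BJ)/def2-SVP raises the barrier, counted from the separated molecules, by 3.3 kcal/mol, both in electronic energy in the gas phase. Likewise, set against B3LYP-D3(BJ)/def2-SVP, ωB97X-D/def2-TZVP//B3LYP-D3(BJ)/def2-SVP raises the barrier, counted from the separated molecules, by 8.1 kcal/mol, both in electronic energy in the gas phase.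

We finish with the medium. For toluene, going from the gas phase to a conductor-like polarizable continuum model of toluene at B3LYP-D3(BJ)/def2-SVP, in electronic energy, raises the barrier, counted from the separated molecules, by 2.0 kcal/mol, and going from the gas phase to the SMD (solvation model based on density) continuum model of toluene at B3LYP-D3(BJ)/def2-SVP, in electronic energy, raises the barrier, counted from the separated molecules, by 3.6 kcal/mol. For acetonitrile, going from the gas phase to a conductor-like polarizable continuum model of acetonitrile at B3LYP-D3(BJ)/def2-SVP, in electronic energy, raises the barrier, counted from the separated molecules, by 3.9 kcal/mol, and going from the gas phase to the SMD (solvation model based on density) continuum model of acetonitrile at B3LYP-D3(BJ)/def2-SVP, in electronic energy, raises the barrier, counted from the separated molecules, by 4.4 kcal/mol.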